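`CS[C:1]([N-:9][N+:8]#[C:2]C)=[O:7]`

A: The bond to make is C2-O7, and as drawn no bond has to break outright. Here is the step: `CS[C:1]([N-:9][N+:8]#[C:2]C)=[O:7]>>CS[c:1]1[n:9][n:8][c:2](C)[o:7]1`.

B: As drawn, from left to right, this step is a ring closure of an N-acyl nitrile imine to a 1,3,4-oxadiazole.

A: Read the reactant along its chain: O7, C1, N9, N8, C2. C1 carries O7 as a carbonyl oxygen and also a methylsulfanyl group. N9 bears the formal negative charge and N8 the formal positive charge. C2 bears a methyl group and is triply bonded to N8.

B: So the two ends of that chain join. Count the ring for me.

A: The product has a five-membered ring. Going round it, one meets C1, N9, N8, C2 and O7. The methylsulfanyl group stays on C1 and the methyl group stays on C2. No atom comes or goes, and the product carries no formal charges.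

B: One new bond, then, yet the drawing of the ring changes elsewhere as well.

A: Yes. C1-O7 is drawn double on the left and drops to a single bond. N9-C1 is drawn single on the left and rises to a double bond. C2-N8 is drawn triple on the left and as a ring bond on the right.

B: To follow this along the path, I need the meaning of the bond orders and of the energies.

A: Agreed: the bond orders are of Wiberg's kind, in the IAO basis. What follows is electronic energy at B3LYP-D3(BJ)/def2-SVP in the gas phase wherever nothing else is named, with each barrier counted from the minimum at the reactant end of the path.

B: Take C2 and O7. Where do they stand near the start of the stretch?

A: 3% into the stretch of the path in which the bonds change, the electronic energy at B3LYP-D3(BJ)/def2-SVP in the gas phase stands at 6.5 kcal/mol above the minimum at the reactant end of the path; C2-O7 is 2.53 Å long (bond order 0.10).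

B: Where does the transition state lie?

A: The transition state comes at 29% of the stretch of the path in which the bonds change. Judged by how far the bond changes have come, the transition state is early. The path has a single stage.

B: How high is the barrier?

A: The calculation gives a 7.7 kcal/mol barrier in electronic energy above the minimum at the reactant end of the path at B3LYP-D3(BJ)/def2-SVP in the gas phase, and beside it stands a 5.2 kcal/mol barrier in electronic energy above the minimum at the reactant end of the path at ωB97M-V/def2-TZVP//B3LYP-D3(BJ)/def2-SVP in the gas phase.

B: Back to C2-O7 on the product side of the transition state: how long is it there?

A: 77% into the stretch of the path in which the bonds change, the electronic energy at B3LYP-D3(BJ)/def2-SVP in the gas phase stands at 5.8 kcal/mol below the minimum at the reactant end of the path; C2-O7 is 1.71 Å long (bond order 0.74). The point at 77% of that stretch is not the path's end: its energy stands 21.0 kcal/mol above the minimum at the product end of the path. The calculation finds a -26.8 kcal/mol reaction energy in electronic energy between the minima at the two ends of the path at B3LYP-D3(BJ)/def2-SVP in the gas phase. B3LYP-D3(BJ)/def2-SVP puts this step's reaction energy too high: on the same geometries ωB97M-V/def2-TZVP gives -36.3 kcal/mol.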